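Which groups sit on the reacting atoms? In `Fc1cc(F)cc(/[CH:5]=[CH:8]/[CH:3]=[CH:9]\[CH:7]=[CH2:2])c1` the six carbons C5, C8, C3, C9, C7 and C2 make one open chain. C5 carries the difluorophenyl ring, whose two fluorine atoms stand on ring carbons away from the point of attachment. C2 is a methylene end that bears only hydrogen.

What has to change to reach `Fc1cc(F)cc([C@@H:5]2[CH2:2][CH:7]=[CH:9][CH:3]=[CH:8]2)c1`? The bond C2-C5 forms, so a ring closes. C2-C7, C9-C3 and C8-C5 each drop to a single bond. C7-C9 and C3-C8 each rise to a double bond.

How high would one put the climb from the structures alone? The forecaster reasoned that no bond has to break, so the cost should be that of one pi bond and of reorganised conjugation. It reasoned that a closure of six electrons through a cyclic arrangement should be neither easy nor severe. The aryl group was expected to stabilise the open triene through conjugation, which should add somewhat to the climb. The forecaster thought that the central double bond already has the cis geometry needed, and that the methylene end would offer no great hindrance.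

And the energy of the reaction? The forecaster expected a release of energy, since a sigma bond would replace a pi bond. It reasoned that C5 would lose its overlap with the aryl ring once saturated, which should trim that release.

A convention comes before any energy: what follows is electronic energy at ωB97M-V/def2-TZVP on geometries from B3LYP-D3(BJ)/def2-SVP in the gas phase wherever nothing else is named, with each barrier counted from the reactant at its lowest located minimum.

How high is the saddle point? The calculation finds a barrier of 29.2 kcal/mol in electronic energy above the reactant at its lowest located minimum at ωB97M-V/def2-TZVP//B3LYP-D3(BJ)/def2-SVP in the gas phase. The blind forecast of 30.0 kcal/mol for the barrier in electronic energy above the reactant at its lowest located minimum at ωB97M-V/def2-TZVP//B3LYP-D3(BJ)/def2-SVP in the gas phase was 0.8 kcal/mol too high, which counts as a hit.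

For the balance between the two sides, the computed result is a reaction energy in electronic energy between the separate, relaxed molecules of the two sides at ωB97M-V/def2-TZVP//B3LYP-D3(BJ)/def2-SVP in the gas phase that comes to -16.1 kcal/mol. On that energy: the blind forecast of -15.0 kcal/mol for the reaction energy in electronic energy between the separate, relaxed molecules of the two sides at ωB97M-V/def2-TZVP//B3LYP-D3(BJ)/def2-SVP in the gas phase was 1.1 kcal/mol too high, which counts as a hit.

From where else can the climb be counted? The path itself ends in a minimum of its own, and from there the same saddle point has a barrier of 21.4 kcal/mol in electronic energy above the minimum at the reactant end of the path at ωB97M-V/def2-TZVP//B3LYP-D3(BJ)/def2-SVP in the gas phase.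

What do other levels give? On the geometries optimised at B3LYP-D3(BJ)/def2-SVP, the saddle point's and those of the minima on both sides, the barrier in electronic energy above the reactant at its lowest located minimum in the gas phase comes to 28.0 kcal/mol at B3LYP-D3(BJ)/def2-SVP, 28.7 kcal/mol at ωB97X-D/def2-SVP, 29.7 kcal/mol at ωB97X-D/def2-TZVP and 29.2 kcal/mol at ωB97M-V/def2-TZVP. Against the level of the geometry, in electronic energy in the gas phase, the change from B3LYP-D3(BJ)/def2-SVP to ωB97X-D/def2-SVP//B3LYP-D3(BJ)/def2-SVP moves the barrier, counted from the reactant at its lowest located minimum, by 0.6 kcal/mol, which counts as about the same. With the other basis, in electronic energy in the gas phase, the change from B3LYP-D3(BJ)/def2-SVP to ωB97X-D/def2-TZVP//B3LYP-D3(BJ)/def2-SVP raises the barrier, counted from the reactant at its lowest located minimum, by 1.6 kcal/mol.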